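How high is the barrier when the radical carbon of a benzene ring bonds to the terminal carbon of the neighbouring allyl group? The reaction as drawn is `C[C@H](C(c1c(O)c(C[C@@H]2C([C@@H](CC=C(C)C)C(C)(CC2)C)=C)c(OC[CH:4]=[CH2:3])[c:1]c1O)=O)CC>>C(C=C(C)C)[C@@H]1C([C@@H](Cc2c3[c:1]([CH2:3][CH:4]CO3)c(c(C(=O)[C@H](CC)C)c2O)O)CCC1(C)C)=C`. In kind, the step is a closure of a six-membered ring by an aryl radical on an allyl group. In the reactant, C1 is the ring carbon that carries the unpaired electron. It bears no hydrogen, and its two ring neighbours hold a hydroxyl group and the oxygen of the allyl ether. That oxygen is linked through a methylene group to C4, and C4 is double-bonded to the terminal carbon C3. The other ring positions carry a second hydroxyl group, a ketone side chain and a methylene link to the substituted cyclohexane. One bond forms, C3-C1, and none breaks as drawn. C3-C4 falls to a single bond, and the unpaired electron of the product is drawn on C4. The new ring in the product holds six atoms, among them the ether oxygen.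

How far apart are C3 and C1 at the saddle point, and how much has C3-C4 stretched there? The optimised saddle point shows C3-C1 at 2.31 Å in the transition structure, beside a C3-C4 separation of 1.34 Å at the saddle. The reactant has C3-C4 of length 1.32 Å at the path's reactant end. The product has C3-C1 measuring 1.51 Å in the path's last minimum, beside C3-C4 at 1.48 Å at the product end of the path.

What does this closure cost in energy? Both energies and geometries were produced by a neural network potential named OrbMol v2. Here, the measure is gas-phase electronic energy, from the path's first minimum. The closure has a 7.6 kcal/mol barrier. And where does the step finish? The ring-closed radical comes with a -38.4 kcal/mol reaction energy, from one end of the path to the other. One starting conformer stands behind the barrier. The potential mimics ωB97M-V with def2-TZVPD.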